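`C[CH:3]=[C:9]=O.BrC=[C:5]=[O:2]`

A methyl group and a hydrogen sit directly on C3, the end carbon of the methylketene `C[CH:3]=[C:9]=O`. Its neighbour C9 carries no group of its own: it has a double bond to C3 and a double bond to its oxygen. In the bromoketene `BrC=[C:5]=[O:2]`, C5 stands in the middle of the chain, with a double bond to O2 on one side and a double bond on the other side to a carbon that holds the bromine and a hydrogen. So the bromine sits one atom away from C5, on a carbon that takes no part in the ring closure, while the methyl group stands on C3 itself. O2 carries nothing but its bond to C5.

The whole change is `C[CH:3]=[C:9]=O.BrC=[C:5]=[O:2]>>C[C@H:3]1[C:9](=O)[O:2]/[C:5]1=C/Br`. C3-C5 forms, a new carbon-carbon link between the two molecules, and C9-O2 forms, a new carbon-oxygen link between them. C3-C9 drops to a single bond, and C5-O2 drops to a single bond.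

The product `C[C@H:3]1[C:9](=O)[O:2]/[C:5]1=C/Br` has a four-membered ring of three carbons and one oxygen. Walking round it, one meets C3, C9, O2 and C5, and then C3 again. The methyl group and the hydrogen stay on C3, which now has four single bonds and is drawn with one definite configuration. C9 keeps its outer oxygen as a carbonyl group and is tied to the ring oxygen O2, so that corner of the ring is an ester. O2, the end atom of the bromoketene, now stands inside the ring between C9 and C5. C5 keeps a double bond, now pointing out of the ring to the carbon that still holds the bromine and the hydrogen. The bromine thus ends up on an outer alkene carbon, one atom off the ring, and that double bond is drawn with one definite geometry.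

As drawn, this reaction is a [2+2] cycloaddition of two ketenes to a 4-alkylidene beta-lactone (the diketene type); a card of that class is counted over 47 such reactions that we have computed ourselves, each with a path that joins its two ends; all of them pair two ketenes with at most one group each, and have a halogen as their varied group. At ωB97M-V/def2-TZVP//B3LYP-D3(BJ)/def2-SVP in the gas phase, all energies are electronic; a barrier counts from the separated molecules. From 9.3 kcal/mol to 18.6 kcal/mol run the middle eight tenths of the card's barriers; the median of all is 13.7 kcal/mol. The card's test on itself: each member is left out in turn and given the median of the others; the mean absolute error is 2.9 kcal/mol, and 40% of the estimates lie within two kcal/mol. Made without this reaction, the estimate is 13.6 kcal/mol. Its calculated barrier is 16.0 kcal/mol. That lies inside the span of the card's middle eight tenths. The estimate came out 2.4 kcal/mol too low, a miss about as large as the card's mean error of 2.9 kcal/mol. At the saddle point, for C3-C5 the card's middle eight tenths run from 1.64 Å to 1.92 Å, the card's estimate is 1.79 Å, the calculated length 1.77 Å; for C9-O2 the card's middle eight tenths run from 2.35 Å to 2.60 Å, the card's estimate is 2.44 Å, the calculated length 2.44 Å. The saddle point is early, judged by how far the bond changes have come.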